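For the step `O=C[NH:1][C:6](=O)[CH3:5]>>[CH4:5].O=C[N:1]=[C:6]=O`, how high is the barrier above the reactant, and how long are C5-H1, N1-H1 and C5-C6 at the transition state? The answer is wanted in the following convention. The data set of Grambow, Pattanaik and Green reports no path followed down from this saddle point; it checked that the motion of the imaginary mode fits the bonds that change. The saddle point and the energies at B97-D3/def2-mSVP are the set's: electronic energies with zero-point energy in the gas phase, each side as the set optimised it, the molecules of a side together as one complex. Ours, at B3LYP-D3(BJ)/def2-SVP on the set's geometries, are the bond orders (Wiberg, IAO basis), the IAO charges and any energy named at that level.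

The solution begins with the drawn structures. In the reactant, N1 carries H1, a formyl group and the acetyl carbon C6, which in turn holds the methyl carbon C5. On the product side, the former H1 sits on C5 as part of methane, and N1 and C6 belong to a cumulated unit that retains the formyl group. So C5-H1 forms, while N1-H1 breaks and C5-C6 breaks. The reacting atoms N1, H1, C5 and C6 form a ring of four atoms at the transition state.

What does this ring look like at the saddle point? The optimised structure has 1.37 Å for C5-H1 and 1.36 Å for N1-H1 and 1.96 Å for C5-C6 at the transition state. For reference, the same two breaking bonds appear with N1-H1 measuring 1.02 Å in the reactant and C5-C6 measuring 1.52 Å.

How far has each bond changed in the picture at the saddle point? In terms of bond order, C5-H1 stands at 37% of its change in bond order at the transition state, and N1-H1 stands at 59% of its change in bond order. On the hydrogen's two partners: at the transition state, C5-H1 is less advanced than N1-H1. For the carbon-carbon bond, C5-C6 stands at 53% of its change in bond order at the transition state. Where does that place the transition state between the two sides? By these shares, the saddle point is central.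

What motion belongs to the saddle point? The frequency analysis yields a single imaginary frequency of 1794i cm-1.

How high, finally, is the climb? The calculation gives a barrier above the reactant that comes to 75.9 kcal/mol. The two sides are set apart by a 9.8 kcal/mol reaction energy. For the back reaction there is a reverse barrier of 66.1 kcal/mol above the products' complex.

Answer: a barrier of 75.9 kcal/mol above the reactant at B97-D3/def2-mSVP; C5-H1 at 1.37 Å and N1-H1 at 1.36 Å and C5-C6 at 1.96 Å at the transition state.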